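`COC(=O)[C@H]1[C@H](C(C)=O)[C@@:2]2(C)[N:6]=[CH:3][C@@H:4]1[N:1]=[N:8]2`

C2 is a bridgehead carbon: it carries a methyl group, is bonded to N6 and N8, and has as its neighbour a ring carbon bearing an acetyl group. C4, the other bridgehead, carries a hydrogen, is bonded to C3 and N1, and has as its neighbour a ring carbon bearing a methyl ester group. Three bridges of two atoms each join C2 and C4: N6 with C3, N8 with N1, and the two carbons with the acetyl and ester groups.

Which of these bridges leaves, and what becomes of the others? Written out with its labels, the step is `COC(=O)[C@H]1[C@H](C(C)=O)[C@@:2]2(C)[N:6]=[CH:3][C@@H:4]1[N:1]=[N:8]2>>COC(=O)[C@H]1[C@H](C(C)=O)[C:2](C)=[N:6][CH:3]=[CH:4]1.[N:1]#[N:8]`. As drawn, from left to right, this step is a retro-Diels-Alder loss of dinitrogen from the bicyclic adduct of an azine and an alkene. Two bonds break, C2-N8 and N1-C4. The link N8-N1 is drawn double on the left and triple on the right. C2-N6 rises to a double bond, and so does C4-C3, while C3-N6 drops to a single bond. The ring that stays has six atoms.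

How high is the saddle point between these two sides? It was optimised at B3LYP-D3(BJ)/def2-SVP in the gas phase, as were the minima on both sides, and every other level named below is a single point on those structures. The level is B3LYP-D3(BJ)/def2-SVP in the gas phase and the energies are given in electronic energy, unless something else is named; a barrier is counted from the reactant at its lowest located minimum. For the climb out of the bicyclic reactant, the calculation arrives at a barrier in electronic energy above the reactant at its lowest located minimum at B3LYP-D3(BJ)/def2-SVP in the gas phase that comes to 6.7 kcal/mol.

What do the other levels give on those same structures? An exchange of the basis set alone brings a barrier in electronic energy above the reactant at its lowest located minimum at B3LYP-D3(BJ)/6-31G(d)//B3LYP-D3(BJ)/def2-SVP in the gas phase that comes to 6.6 kcal/mol. A different functional on the original basis set yields a barrier in electronic energy above the reactant at its lowest located minimum at ωB97X-D/def2-SVP//B3LYP-D3(BJ)/def2-SVP in the gas phase that comes to 11.3 kcal/mol. That same functional on the remaining basis set yields a barrier in electronic energy above the reactant at its lowest located minimum at ωB97X-D/def2-TZVP//B3LYP-D3(BJ)/def2-SVP in the gas phase that comes to 10.2 kcal/mol.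

What separates the two sides of the step in energy? The starting value is a reaction energy in electronic energy between the separate, relaxed molecules of the two sides at B3LYP-D3(BJ)/def2-SVP in the gas phase that comes to -33.7 kcal/mol. The exchange of the basis set brings a reaction energy in electronic energy between the separate, relaxed molecules of the two sides at B3LYP-D3(BJ)/6-31G(d)//B3LYP-D3(BJ)/def2-SVP in the gas phase that comes to -32.1 kcal/mol. The different functional on the original basis set comes with a reaction energy in electronic energy between the separate, relaxed molecules of the two sides at ωB97X-D/def2-SVP//B3LYP-D3(BJ)/def2-SVP in the gas phase that comes to -31.9 kcal/mol. On the remaining basis set, the entry is a reaction energy in electronic energy between the separate, relaxed molecules of the two sides at ωB97X-D/def2-TZVP//B3LYP-D3(BJ)/def2-SVP in the gas phase that comes to -37.4 kcal/mol.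

How far does each barrier stand from the one at the geometry's own level? The levels come in the same sequence as before. For the exchange of the basis set, going from B3LYP-D3(BJ)/def2-SVP to B3LYP-D3(BJ)/6-31G(d)//B3LYP-D3(BJ)/def2-SVP, in electronic energy in the gas phase, moves the barrier, counted from the reactant at its lowest located minimum, by 0.0 kcal/mol, which counts as about the same. For the different functional on the original basis set, going from B3LYP-D3(BJ)/def2-SVP to ωB97X-D/def2-SVP//B3LYP-D3(BJ)/def2-SVP, in electronic energy in the gas phase, raises the barrier, counted from the reactant at its lowest located minimum, by 4.7 kcal/mol. For that functional on the remaining basis set, going from B3LYP-D3(BJ)/def2-SVP to ωB97X-D/def2-TZVP//B3LYP-D3(BJ)/def2-SVP, in electronic energy in the gas phase, raises the barrier, counted from the reactant at its lowest located minimum, by 3.5 kcal/mol.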